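`CO[C:7]1=[N:8][C@@H:2](c2ccncc2)[CH2:9]1`

Reading this one the way I read any substrate on the bench sheet, I look at the groups on the reacting atoms. A methoxy group sits on C7, bonded through its oxygen. A pyridine ring sits on C2, joined through the ring carbon across from the pyridine nitrogen. C2 also holds one hydrogen and is a stereocentre as drawn. C9 is a plain methylene with two hydrogens and no substituent, and it is bonded to both C7 and C2. N8 carries no group at all and lies between C7 and C2 on the other side.

The reactant is `COC1=N[C@@H](c2ccncc2)C1`, and its small ring has four atoms: three carbons and one nitrogen. The product is `C=C(/N=C\c1ccncc1)OC`, an isomer of the reactant in which that small ring is gone and the pyridine ring remains. With labels on the reacting atoms, the step is `CO[C:7]1=[N:8][C@@H:2](c2ccncc2)[CH2:9]1>>CO[C:7](/[N:8]=[CH:2]\c1ccncc1)=[CH2:9]`.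

Four bonds take part. C9-C2 breaks, and this is what opens the small ring. C9-C7 rises to a double bond, N8-C2 rises to a double bond, and C7-N8 drops to a single bond.

Now for where everything ends up. The methoxy group stays on C7, which carries C9 as a methylene end of the chain and is joined to N8 on its other side. The pyridine ring stays on C2, which keeps its one hydrogen. C2 has three neighbours in the product, and the stereocentre of the reactant is lost. Read along the open chain, the atoms run C9, C7, N8, C2, and then the pyridine ring.

35 reactions that we have computed ourselves make up a card of this reaction's class: each, as drawn, a four-electron ring opening of a 1-azetine, each with a path that joins its two ends; all of them are computed here along the path that forms the new stereogenic double bond in the (Z) form, start from a 2-methoxy-1-azetine with a group at position 4, a 2-phenyl-1-azetine with a group at position 4, a 4-methyl-1-azetine with a group at position 2 or a 1-azetine with a group at position 3, and have 11 to 15 non-hydrogen atoms in all. At ωB97M-V/def2-TZVP//B3LYP-D3(BJ)/def2-SVP in the gas phase, all energies are electronic; a barrier counts from the minimum at the reactant end of the path. The card's barriers have a median of 41.9 kcal/mol; eight of ten lie between 37.4 kcal/mol and 43.8 kcal/mol. How far such an estimate carries, the members show: left out in turn and given the median of the others, they are missed by 1.8 kcal/mol on the mean; for 69% of them the estimate lies within two kcal/mol. The card's estimate for this reaction, made without it, comes to 41.8 kcal/mol. The barrier from the calculation itself is 42.3 kcal/mol. Among the card's barriers this one lies inside the span that holds eight of ten. The estimate missed by 0.5 kcal/mol, too low; that is smaller than the card's mean error of 1.8 kcal/mol. At the saddle point, for C9-C2 eight of ten of the card's reactions have 2.15 Å to 2.23 Å, the card estimates 2.16 Å, and the calculation gives 2.22 Å. Judged by how far the bond changes have come, the transition state is central.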